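Which bonds have to be made and broken in `CS[C:9](=[S:2])[O:4][CH2:3][C@@H:7](C)F>>CS[C:9]([SH:2])=[O:4].C[C:7](F)=[CH2:3]`?

One bond has to be made, H7-S2, and two have to be broken, H7-C7 and C3-O4. The step drawn here, read from left to right, is a Chugaev elimination.

Start with the reactant, `CS[C:9](=[S:2])[O:4][CH2:3][C@@H:7](C)F`, a single open-chain molecule. At one end stands C9, which has three neighbours: the sulfur of a methylthio group on a single bond, S2 on a double bond, and O4 on a single bond. From O4 the chain continues to the methylene carbon C3, and C3 is joined to C7. C7 is a stereocentre and carries four different substituents: C3, a methyl group, a fluorine atom and H7. Counted along the chain, five bonds separate S2 from H7.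

Three further bonds change in the same step: C7-C3 rises to a double bond, O4-C9 rises to a double bond, and C9-S2 drops to a single bond. At the saddle point the reacting atoms form a ring of six atoms: S2, C9, O4, C3, C7 and H7.

The step turns one molecule into two. The alkene `[CH2:3]=[C:7](C)F` has its new double bond between C3, now a methylene end, and C7, which bears the methyl group and the fluorine atom and is no longer a stereocentre. The other product, `CS[C:9](=[O:4])[SH:2]`, has its new double bond between C9 and O4, and S2 now bears the former H7.

Geometries from B3LYP-D3(BJ)/def2-SVP; on them electronic energies in the gas phase, barriers from the reactant at its lowest located minimum. From B3LYP/def2-SVP to B3LYP-D3(BJ)/def2-SVP this step's barrier goes from 43.8 kcal/mol to 43.2 kcal/mol: by -0.6 kcal/mol. Eight of ten of the 105 steps of its class computed alike show a move between -1.7 kcal/mol and +0.7 kcal/mol, with a median of -0.4 kcal/mol: this step lies inside that span. Between B3LYP/def2-SVP and B3LYP-D3(BJ)/def2-SVP the class's median move is small, -0.4 kcal/mol: on a next step of this class computed alike it is the allowance that counts: 1.3 kcal/mol around the barrier at B3LYP/def2-SVP with the median added, as in eight of ten or more of these steps. For this step too the sum came within the allowance: 43.4 kcal/mol, 0.2 kcal/mol from its barrier at B3LYP-D3(BJ)/def2-SVP; taken as it is, the barrier at B3LYP/def2-SVP misses that at B3LYP-D3(BJ)/def2-SVP by 0.6 kcal/mol; this step is one of the 105 steps counted.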